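`C[C:5](=[O:8])[N:1](c1cccc(F)c1)[SiH3:9]>>C/[C:5]([O:8][SiH3:9])=[N:1]\c1cccc(F)c1`

`CCC[N:1]([SiH3:9])[C:5](C)=[O:8]>>CCC/[N:1]=[C:5](\C)[O:8][SiH3:9]`

Taken from left to right as drawn, the one reaction is a 1,3-shift of a silyl group from nitrogen to oxygen and so is the other.

The two left-hand structures differ in one group on N1: a 3-fluorophenyl ring in the 3-fluorophenyl member, a straight propyl chain in the propyl member. Each left-hand side is an acetamide whose nitrogen, N1, carries that group and a silyl group with Si9 as its silicon; C5 is the carbonyl carbon and O8 its oxygen. Each right-hand side is an isomer of it, an imidate with the silyl group on O8. Si9-O8 forms, a bond absent from the left-hand side, and Si9-N1 breaks. N1-C5 rises to a double bond, and C5-O8 drops to a single bond. In both members the changed group is attached directly to N1, an atom whose bonds change, and it stays on N1 on the right-hand side. The ring of the 3-fluorophenyl member is bound to N1 through one ring carbon. The fluorine stands further off, meta to that carbon. The propyl chain is bound to N1 through its end carbon. Its other two carbons stand further off.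

A difference of 1.0 kcal/mol or less is too close to call; above that, the lower reaction energy is the more negative or less positive one; a reaction energy is, for both members, the difference between the reactant and the product, each at its lowest located minimum, left-hand side subtracted from right-hand side; the structures of reactants and products were optimised once, at B3LYP-D3(BJ)/def2-SVP, and their harmonic frequencies come from that level too; the four reaction energies are computed at B3LYP-D3(BJ)/def2-SVP for the gas phase; a molecule's zero-point-corrected energy takes in, beside the electronic energy, the energy that its harmonic vibrations keep at absolute zero.

The 3-fluorophenyl member's reaction energy in electronic energy amounts to 2.4 kcal/mol, the propyl member's to 6.2 kcal/mol; the 3-fluorophenyl member's reaction energy is the lower of the two, by 3.8 kcal/mol.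

Taken in the zero-point-corrected energy, the reaction energy is 2.5 kcal/mol in the 3-fluorophenyl member's case and 5.5 kcal/mol in the propyl member's; the 3-fluorophenyl member's reaction energy is the lower of the two, by 3.0 kcal/mol.

The difference, the propyl member's reaction energy less the 3-fluorophenyl member's, is itself a reaction energy: that of a formal exchange, the propyl member's reaction run forwards and the 3-fluorophenyl member's run backwards.

From electronic energy to the zero-point-corrected energy, +0.1 kcal/mol is the shift of the 3-fluorophenyl member's reaction energy and -0.7 kcal/mol that of the propyl member's; that takes the difference from +3.8 kcal/mol to +3.0 kcal/mol: a change of 0.8 kcal/mol.

In this class, where 216 pairs of 160 reactions are counted, 0.2 kcal/mol is the median size of a difference's change, 0.4 kcal/mol that of a reaction energy's shift; in eight pairs out of ten the change is 0.3 kcal/mol or less; 95 pairs can be ranked in electronic energy, and in the zero-point-corrected energy the ranking is unchanged in 87, reversed in none and lost, as too close, in 8; that count includes this pair.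

For a pair of the class that was not counted, estimate the difference in the zero-point-corrected energy by the one in electronic energy; eight times out of ten the two lie within 0.3 kcal/mol; of the 95 ranked pairs the ranking survives in 87; one reaction energy alone shifts by 0.4 kcal/mol in the median, at least double the 0.2 kcal/mol of a difference; what is measured is the change of the kind of energy, not the error of the harmonic treatment.

Held against that rule, this pair's difference changes by 0.8 kcal/mol, outside the rule's 0.3 kcal/mol; in electronic energy as in the zero-point-corrected energy, the lower reaction energy belongs to the 3-fluorophenyl member.

How often such an estimate holds was counted on some computed cases of the class; for further cases it may hold less often.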